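`C[C:9]1=[C:5](c2ccncc2)[CH2:7][C:3](=[O:6])[CH2:8]1>>C[C:9]([C:5](c1ccncc1)=[CH2:7])=[CH2:8].[C-:3]#[O+:6]`

`CC(C)(C)[C:5]1=[C:9](C)[CH2:8][C:3](=[O:6])[CH2:7]1>>CC(C)(C)[C:5]([C:9](C)=[CH2:8])=[CH2:7].[C-:3]#[O+:6]`

Each of the two reactions drawn here, read from left to right, is a cheletropic loss of carbon monoxide from a cyclic ketone to a diene.

One group is all that separates the two reactants: C5 carries a pyridine ring in the 4-pyridyl member, attached through the ring carbon opposite the nitrogen, and a carbon with three methyl groups in the tert-butyl member. Everything else is shared. Each reactant is a ketone with a five-membered ring that holds one carbon-carbon double bond. In either member the carbonyl carbon C3, bearing O6, is flanked by the methylene carbons C7 and C8; C7 is joined to C5, C8 is joined to C9, and C5 and C9 share the ring double bond. C9 bears a methyl group. In both reactions C7-C3 and C8-C3 break; no bond forms. C3 leaves with O6 as carbon monoxide. C7-C5 rises to a double bond, C9-C8 rises to a double bond, C3-O6 rises to a triple bond, and C5-C9 drops to a single bond. The changed group stands on C5, an atom that keeps its three neighbours; C5 sits next to C7, which loses its bond to C3. The other product is an open-chain diene with methylene ends at C7 and C8, the methyl group on C9 and the changed group on C5.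

Which barrier is the lower is said only for gaps over 1.0 kcal/mol; every barrier below is an electronic energy in the gas phase; the two barriers have one kind of zero: the reactant at its lowest located minimum; the energies at both levels rest on the geometries optimised at B3LYP-D3(BJ)/def2-SVP.

At M06-2X/def2-TZVP, the 4-pyridyl member has a barrier of 55.4 kcal/mol and the tert-butyl member one of 58.0 kcal/mol: the 4-pyridyl member has the lower one, by 2.6 kcal/mol.

The 4-pyridyl member comes to a barrier of 57.4 kcal/mol at ωB97M-V/def2-TZVP, the tert-butyl member to one of 60.3 kcal/mol; the gap is 2.9 kcal/mol, and the lower barrier is the 4-pyridyl member's.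

The barriers move by +2.0 kcal/mol for the 4-pyridyl member and by +2.3 kcal/mol for the tert-butyl member between M06-2X/def2-TZVP and ωB97M-V/def2-TZVP; with its sign, as the tert-butyl member's barrier less the 4-pyridyl member's, the gap reads +2.6 kcal/mol and then +2.9 kcal/mol: a move of 0.3 kcal/mol.

Over 320 counted pairs, made of 264 reactions of this class, barriers move by 2.4 kcal/mol in the median, gaps by 0.2 kcal/mol, each taken without its sign; in eight of ten pairs the gap moves by 0.4 kcal/mol at most; where the gap is called at M06-2X/def2-TZVP, in 144 pairs, the order holds at ωB97M-V/def2-TZVP in 123, turns in none and is too close to call in 21; this pair is among those counted.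

Where a further pair of the class comes in, the gap at M06-2X/def2-TZVP carries over to ωB97M-V/def2-TZVP as it is, within 0.4 kcal/mol in eight cases of ten; a barrier by itself moves by 2.4 kcal/mol in the median, at least twice as far as a gap (0.2 kcal/mol); what is counted is how the change of level carries through a pair, not the error of either level.

With 0.3 kcal/mol, the move of this pair's gap lies within the 0.4 kcal/mol that eight of ten keep; the 4-pyridyl member has the lower barrier at M06-2X/def2-TZVP and at ωB97M-V/def2-TZVP alike: the order holds.

How often such an estimate holds was counted on some computed cases of the class; for further cases it may hold less often.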